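Which bonds have to be made and broken in `C[C:8](=O)[O:5]/[CH:1]=[N:7]/c1ccccc1Cl>>C[C:8](=O)[N:7](c1ccccc1Cl)[CH:1]=[O:5]`?

As drawn, from left to right, this step is a Mumm rearrangement.

N7-C8 forms and O5-C8 breaks. One bond is made and one is broken, and both of them involve C8.

What does the reactant, `C[C:8](=O)[O:5]/[CH:1]=[N:7]/c1ccccc1Cl`, hold at these atoms? C8 is a carbonyl carbon that bears a methyl group, its carbonyl oxygen and O5. O5 has two neighbours, C8 and C1, and so it links the acetyl group to C1. C1 carries one hydrogen and is double-bonded to N7. N7 has two neighbours, C1 and a carbon of a benzene ring. That ring bears a chlorine on the carbon next to the one attached to N7.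

What happens at the remaining two bonds between the reacting atoms? C1-O5 rises to a double bond, and C1-N7 drops to a single bond. The acetyl group has passed from O5 to N7, and C1 bears its hydrogen on both sides of the arrow. The methyl group, the benzene ring and the chlorine hold no bond that changes.

What is new in the product, `C[C:8](=O)[N:7]([CH:1]=[O:5])c1ccccc1Cl`? N7 now has three neighbours: the acetyl group through C8, the formyl group through C1, and the chlorophenyl ring. O5 is now the carbonyl oxygen of that formyl group, bonded to C1 alone.

Does anything else enter the step? One neutral molecule goes in and one neutral molecule comes out, with the same atoms on both sides.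

Geometries from B3LYP-D3(BJ)/def2-SVP; on them electronic energies in the gas phase, barriers from the reactant at its lowest located minimum. From M06-2X/def2-TZVP to ωB97M-V/def2-TZVP this step's barrier goes from 22.9 kcal/mol to 20.2 kcal/mol: by -2.7 kcal/mol. Eight of ten of the 110 steps of its class computed alike show a move between -2.9 kcal/mol and -2.1 kcal/mol, with a median of -2.6 kcal/mol: this step lies inside that span. The barrier at M06-2X/def2-TZVP with the class's median added came within 0.5 kcal/mol of the barrier at ωB97M-V/def2-TZVP in eight of ten or more of these steps: allow for as much on a next step of the class. On this step itself 22.9 kcal/mol with the median added gives 20.3 kcal/mol, 0.1 kcal/mol from the 20.2 kcal/mol at ωB97M-V/def2-TZVP: within that allowance; without the median added the miss is 2.7 kcal/mol; this step is itself among the 110 steps counted.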